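`[CH:7]#[N+:9][CH2-:3].CC(=O)OCC/[CH:8]=[N:2]/C`

We start at the board with the two bonds that have to be made, C7-C8 and C3-N2, in the reaction `[CH:7]#[N+:9][CH2-:3].CC(=O)OCC/[CH:8]=[N:2]/C>>CC(=O)OCC[C@H:8]1[CH:7]=[N:9][CH2:3][N:2]1C`. As drawn, from left to right, this step is a 1,3-dipolar cycloaddition of a nitrile ylide to an imine.

Let us take the partners in turn and read what is drawn. In `[CH:7]#[N+:9][CH2-:3]` the terminal carbon C7 carries one hydrogen and is triply bonded to N9. N9 bears the formal positive charge and is joined to the methylene end C3, which bears the formal negative charge. In `CC(=O)OCC/[CH:8]=[N:2]/C` the imine carbon C8 is double-bonded to N2. N2 carries a methyl group, and C8 carries a two-carbon chain that ends at the oxygen of the ester group.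

Now we join the partners on the board. C7 joins C8 and C3 joins N2, so a ring closes. Walk round it in `CC(=O)OCC[C@H:8]1[CH:7]=[N:9][CH2:3][N:2]1C`: C8, C7, N9, C3, N2, and back to C8. The drawn product carries a five-membered ring. The methyl group stays on N2 and the chain with the ester group stays on C8. We will watch these bonds along the path, and by bond order is meant the Wiberg bond order in the IAO basis, by charge the IAO charge. As drawn, C8-N2 drops to a single bond, and C7-N9 drops from a triple to a double bond. No bond is drawn as breaking outright. N9 carries no formal charge in the drawn product, and C3 carries none either.

Now we walk the path from the reactant end, and here the level is B3LYP-D3(BJ)/def2-SVP in the gas phase, energies are told in electronic energy and a barrier is measured from the complex of the two partners, save where something else is named. Where do C7 and C8 stand, and C3 and N2, at the opening of the stretch? In the calculation, the point at 1% of the stretch of the path in which the bonds change has an electronic energy at B3LYP-D3(BJ)/def2-SVP in the gas phase of 7.3 kcal/mol above the complex of the two partners, with 2.70 Å for C7-C8 (bond order 0.07), 2.74 Å for C3-N2 (0.04).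

Where on the path does the transition state lie? The calculation finds that the transition state comes at 39% of the stretch of the path in which the bonds change. And how high is it? The climb comes out as a barrier of 13.6 kcal/mol above the complex of the two partners, in electronic energy at B3LYP-D3(BJ)/def2-SVP in the gas phase. Beside it stands a barrier of 13.2 kcal/mol above the complex of the two partners, in electronic energy at ωB97M-V/def2-TZVP//B3LYP-D3(BJ)/def2-SVP in the gas phase.

How far have the two forming bonds come at that saddle point? The two forming bonds have made 28% of their change in bond order at the transition state, on average: by that measure (under 40% early, over 60% late) it is early; where it lies on the way, in per cent of the stretch, is another measure. Along the path the bonds change in one stage.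

And what do C7-C8 and C3-N2 look like beyond the transition state? On the computed path, the point at 74% of the stretch of the path in which the bonds change has an electronic energy at B3LYP-D3(BJ)/def2-SVP in the gas phase of 8.9 kcal/mol below the complex of the two partners, with 1.84 Å for C7-C8 (bond order 0.79), 1.96 Å for C3-N2 (0.72). The point at 74% of that stretch is not the path's end: its energy stands 43.0 kcal/mol above the minimum at the product end of the path. The step comes with a -51.9 kcal/mol reaction energy between the minima at the two ends of the path, in electronic energy at B3LYP-D3(BJ)/def2-SVP in the gas phase. B3LYP-D3(BJ)/def2-SVP puts this step's reaction energy too high: on the same geometries ωB97M-V/def2-TZVP gives -59.2 kcal/mol.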